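`C=CC[N+:8](=[CH2:5])[O-:9].C/[CH:6]=[CH:2]/C(F)(F)F>>C=CC[N:8]1[CH2:5][C@@H:2](C(F)(F)F)[C@H:6](C)[O:9]1`

`C=CC[N+:8](=[CH2:5])[O-:9].CO/[CH:2]=[CH:6]/C>>C=CC[N:8]1[CH2:5][C@@H:2](OC)[C@H:6](C)[O:9]1`

The two reactions shown share their class: either one, taken from left to right as drawn, is a 1,3-dipolar cycloaddition of a nitrone to an alkene.

The single change between the two structures is the group on C2: a trifluoromethyl group in the trifluoromethyl member, a methoxy group in the methoxy member. The left-hand side of each reaction holds two molecules. One is a nitrone in which N8 carries the positive formal charge, an allyl group and a double bond to the methylene carbon C5, and is singly bonded to O9, which carries the negative formal charge. The other is an alkene with the double bond C2-C6, and C6 bears a methyl group. The right-hand side of each reaction holds one molecule, with a five-membered ring made up of N8, C5, C2, C6 and O9 and with no formal charges. Two bonds stand on the right-hand side that are absent from the left-hand side: C5-C2 is a new bond, and O9-C6 is a new bond. The two double bonds are gone: C5-N8 drops to a single bond, and C2-C6 drops to a single bond. In both members the changed group sits directly on C2, an atom whose bonds change: on an alkene carbon on the left-hand side, and on a ring carbon between C5 and C6 on the right-hand side.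

The four numbers rest on the structures optimised in the gas phase; lower means further towards the negative; at 1.0 kcal/mol or less apart, two reaction energies are too close to call; either member's reaction energy is a difference between the separate, relaxed molecules of the two sides: right-hand side less left-hand side; neither the kind of energy nor the level changes: each number is an electronic reaction energy at B3LYP-D3(BJ)/def2-SVP.

The reaction energies in the gas phase are -33.5 kcal/mol (the trifluoromethyl member) and -30.4 kcal/mol (the methoxy member); the trifluoromethyl member's reaction energy is the lower of the two, by 3.1 kcal/mol.

The trifluoromethyl member's reaction energy in a conductor-like polarizable continuum model of acetonitrile amounts to -30.1 kcal/mol, the methoxy member's to -27.2 kcal/mol: the trifluoromethyl member is lower in reaction energy by 2.9 kcal/mol.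

The difference, the methoxy member's reaction energy less the trifluoromethyl member's, is itself a reaction energy: that of a formal exchange, the methoxy member's reaction run forwards and the trifluoromethyl member's run backwards.

The step from the gas phase to the conductor-like model of acetonitrile changes the reaction energy of the trifluoromethyl member by +3.4 kcal/mol and that of the methoxy member by +3.2 kcal/mol: the difference goes from +3.1 kcal/mol to +2.9 kcal/mol, a change of 0.2 kcal/mol.

From 353 reactions of this class 286 pairs were formed and counted: by size, reaction energies shift by 3.9 kcal/mol in the median and differences change by 0.7 kcal/mol; eight in ten differences change by no more than 1.4 kcal/mol; ranking is possible in the gas phase for 195 pairs: in the conductor-like model of acetonitrile the ranking comes out the same in 161, opposite in none, too close to call in 34; that count includes this pair.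

On a further pair from this class, the difference in the gas phase is kept as the estimate in the conductor-like model of acetonitrile, with 1.4 kcal/mol either way covering eight cases out of ten; the lower member stays the lower in 161 of 195 pairs that can be ranked; the 0.7 kcal/mol of a difference compares with 3.9 kcal/mol for a reaction energy on its own: at least double; the accuracy of the continuum model is not what these counts test.

The rule, applied to this pair, misses by 0.2 kcal/mol, within the 1.4 kcal/mol allowed; the ranking is the same both times: the trifluoromethyl member lies lower in the gas phase and in the conductor-like model of acetonitrile.

How often such an estimate holds was counted on some computed cases of the class; for further cases it may hold less often.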